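The reactant `C/[N:6]=[CH:9]/[N:4](C)[CH:5](N)[CH3:7]` carries, on N4, a methyl group, the formamidine carbon C9 and the carbon C5. C5 in turn holds an amino group and the methyl carbon C7, one of whose hydrogens is H7. At the other end of the formamidine unit stands N6, drawn with a double bond to C9 and bearing a methyl group of its own.

Which bonds have to change to reach `[CH2:7]=[CH:5]N` and `C/[N:4]=[CH:9]/[NH:6]C`? N6-H7 forms. C7-H7 breaks, and C5-N4 breaks. C5-C7 rises to a double bond, N4-C9 rises to a double bond, and C9-N6 drops to a single bond. The whole step is `C/[N:6]=[CH:9]/[N:4](C)[CH:5](N)[CH3:7]>>N[CH:5]=[CH2:7].C[NH:6]/[CH:9]=[N:4]/C`.

What shape does the saddle point take? H7, C7, C5, N4, C9 and N6 are the reacting atoms, and at the saddle point they form a ring of six atoms. The saddle point and the minima on both sides were optimised at B3LYP-D3(BJ)/def2-SVP in the gas phase; every other level is a single point on those structures.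

How high is the barrier, and what does the step cost from end to end? A convention comes ahead of the numbers: unless something else is named, an energy here is an electronic energy at B3LYP-D3(BJ)/def2-SVP in the gas phase, and a barrier is counted from the minimum at the reactant end of the path. For the passage over the six-membered arrangement the calculation finds a barrier in electronic energy above the minimum at the reactant end of the path at B3LYP-D3(BJ)/def2-SVP in the gas phase that comes to 44.7 kcal/mol. Between the two ends of the path lies a reaction energy in electronic energy between the minima at the two ends of the path at B3LYP-D3(BJ)/def2-SVP in the gas phase that comes to 10.1 kcal/mol.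

What does the dispersion term contribute? With the term left out, the same structures yield a barrier in electronic energy above the minimum at the reactant end of the path at B3LYP/def2-SVP//B3LYP-D3(BJ)/def2-SVP in the gas phase that comes to 44.4 kcal/mol, along with a reaction energy in electronic energy between the minima at the two ends of the path at B3LYP/def2-SVP//B3LYP-D3(BJ)/def2-SVP in the gas phase that comes to 7.0 kcal/mol. As for the difference, at B3LYP-D3(BJ)/def2-SVP, in electronic energy, the D3(BJ) dispersion term moves the barrier, counted from the minimum at the reactant end of the path, by 0.3 kcal/mol, which counts as about the same.

What comes out at the next level? The single points there give a barrier in electronic energy above the minimum at the reactant end of the path at M06-2X/def2-TZVP//B3LYP-D3(BJ)/def2-SVP in the gas phase that comes to 51.2 kcal/mol. The matching quantity between the ends is a reaction energy in electronic energy between the minima at the two ends of the path at M06-2X/def2-TZVP//B3LYP-D3(BJ)/def2-SVP in the gas phase that comes to 13.1 kcal/mol. Set against the geometry's own level, going from B3LYP-D3(BJ)/def2-SVP to M06-2X/def2-TZVP//B3LYP-D3(BJ)/def2-SVP, in electronic energy in the gas phase, raises the barrier, counted from the minimum at the reactant end of the path, by 6.5 kcal/mol.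

And at the remaining level? Here the computed values are a barrier in electronic energy above the minimum at the reactant end of the path at ωB97M-V/def2-TZVP//B3LYP-D3(BJ)/def2-SVP in the gas phase that comes to 50.4 kcal/mol and a reaction energy in electronic energy between the minima at the two ends of the path at ωB97M-V/def2-TZVP//B3LYP-D3(BJ)/def2-SVP in the gas phase that comes to 12.6 kcal/mol. Against the geometry's own level, going from B3LYP-D3(BJ)/def2-SVP to ωB97M-V/def2-TZVP//B3LYP-D3(BJ)/def2-SVP, in electronic energy in the gas phase, raises the barrier, counted from the minimum at the reactant end of the path, by 5.7 kcal/mol.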